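`CC(C)[C@H]1Cc2o/c(=N\c3ccccc3)sc2[C:7](=[O:1])C1.[IrH+:5]<-1<-2<-3<-4<-5([N:6](S(=O)(C)=O)CC[NH2:4]5)<-[cH-]5[cH]4[cH]1[cH]3[cH]25`

The organic partner is a ketone: C7 carries O1 within a six-membered carbocycle that bears an isopropyl group and is fused to a five-membered ring of oxygen and sulfur, whose carbon between those atoms holds a nitrogen with a phenyl ring. No bond joins it to Ir5, and it enters beside the iridium complex that carries both hydrogens. The step reads `CC(C)[C@H]1Cc2o/c(=N\c3ccccc3)sc2[C:7](=[O:1])C1.[IrH+:5]<-1<-2<-3<-4<-5([N:6](S(=O)(C)=O)CC[NH2:4]5)<-[cH-]5[cH]4[cH]1[cH]3[cH]25>>CC(C)[C@H]1Cc2o/c(=N\c3ccccc3)sc2[C@H:7]([OH:1])C1.[Ir+:5]<-1<-2<-3<-45([NH:4]CC[N:6]5S(C)(=O)=O)<-[cH]5[cH-]4[cH]3[cH]2[cH]51`.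

The change drawn is a transfer of two hydrogens, one from iridium and one from nitrogen, to a carbonyl group. In the drawing C7-H5 and O1-H4 form while Ir5-H5 and N4-H4 break. Both geometries and energies were produced by OrbMol v2, which is a neural network potential. At the start and at the end the two drawn molecules form one complex. Arrows mark ligand atoms that lend electrons to the metal, and neighbouring carbons with arrows are held side-on as one unit. The ligands on Ir5 at the start include cyclopentadienyl and a mesylated ethylenediamine. An ethane bridge joins N6 to N4, closing a five-membered ring through Ir5; N6 bears the sulfonyl group, N4 bears H4, and H5 sits on Ir5. The whole is neutral, as the charges drawn on the metal and on its ring cancel.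

The forecaster saw the drawing, the kind of step, the method and a note on the starting form, but no number. It pictured a pair in which H4 held O1, passing through one concerted, asynchronous saddle point with the hydride well ahead of the proton. It judged the sulfonyl group on N6 a mixed influence, making the metal a poorer hydride donor yet helping the unsaturated product and making H4 somewhat more acidic. The weak partner, in its view, was the carbonyl: the ring oxygen pushed electrons through the ring double bond into C7, leaving C7 less electrophilic than in a simple ketone and giving reduction a conjugation to destroy, and it raised the barrier above the usual value for an aryl ketone. An attractive contact between the organic ring and the cyclopentadienyl ligand tempered this a little, and it set the isopropyl group aside as remote. It took the step as uphill, a strong metal hydride and a conjugated carbonyl giving way to an unsaturated amido complex, with the hold of the alcohol on N4 repaying part of the cost. An uphill step, it reasoned, implied a somewhat late saddle point.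

OrbMol v2 imitates ωB97M-V/def2-TZVPD; a small network trained at this level on similar steps corrected its electronic energies. Zero-point energy is not part of the electronic energies, while a hydrogen moves in this step. The zero is the starting form, in gas-phase electronic energy. The path climbs to a saddle point 29.8 kcal/mol above the start. The start is one located arrangement of the partners, in one conformer, which need not be the lowest. On the barrier the forecaster gave 13.0 kcal/mol, which is 16.8 kcal/mol too low. The end lies 12.9 kcal/mol above the start, which leaves a barrier of 16.9 kcal/mol for the way back. The guess for end minus start, 6.0 kcal/mol, ended up 6.9 kcal/mol too low.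

The atoms in transit tell the rest of the story. In the arrangement computed, the aromatic ring on C7 faces the ring ligand of Ir5. At the transition state the hydride lies nearer to carbon than to the metal but still bridges both, and the proton is on the move. Ir5-H5 passes from 1.58 Å at the outset to 1.83 Å at the top. For Ir5-H5 at the transition state the guess was 1.74 Å, 0.09 Å too short. C7-H5 goes from 1.28 Å at the top to 1.10 Å at the finish. For C7-H5 at the saddle the forecast stood at 1.55 Å, 0.27 Å too long. N4-H4 is 1.02 Å at the outset and 1.23 Å at the top. The saddle-point length of O1-H4 is left out, as the method fixes it less well. At the finish O1-H4 reads 0.98 Å. At the top the angle N4-H4-O1 comes to 164°. At the outset O1-C7 is 1.22 Å, at the top 1.32 Å, at the finish 1.41 Å. Within the chelate, Ir5-N4 is 2.14 Å at the outset, 2.08 Å at the top and 1.98 Å at the finish, and Ir5-N6 moves from 2.11 Å through 2.09 Å at the top to 1.98 Å.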